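How does `C[C:2]#[N+:1][S-:3]` combine with `[CH:4]#[C:7]OC` to give `COc1csnc1C`, and what happens along the path between them?

Let us begin with the bonds that have to be made, because everything else hangs on them. Two bonds form: C2-C7 and S3-C4. No bond breaks outright, and the product holds every atom of both molecules. The labelled reaction is worth keeping in front of you: `C[C:2]#[N+:1][S-:3].CO[C:7]#[CH:4]>>CO[c:7]1[c:2](C)[n:1][s:3][cH:4]1`.

Now read the two molecules slowly. In the first, C2 carries the methyl group and is triple-bonded to N1, and N1 is bonded to S3. The formal charges are a plus on N1 and a minus on S3. That gives a chain of three atoms, C2, N1 and S3, with C2 and S3 at its ends. In the second molecule, C7 carries the methoxy group and is triple-bonded to C4, and C4 carries the hydrogen. Here the two ends are C7 and C4.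

The new bonds join end to end: C2 meets the carbon with the methoxy group, and S3 meets the carbon with the hydrogen. The product has a five-membered ring of C2, N1, S3, C4 and C7, with no formal charges left. C2-N1 and C7-C4 are drawn as triple bonds at the start, and both stand in that ring at the end.

The drawing leaves some things open. How high is the climb? Where on the path does the transition state lie? And do the two new bonds form together, or one after the other?

To follow the path, we need two conventions. By bond order is meant the Wiberg bond order in the IAO basis, by charge the IAO charge. Barriers are counted from the complex of the two partners; unless something else is named they are given in electronic energy, in the gas phase, at B3LYP-D3(BJ)/def2-SVP.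

Now walk forward from the reactant end, and keep your eye on two gaps, the one between C2 and C7 and the one between S3 and C4. Here is the first place to stop and look at them: at 19% of the stretch of the path in which the bonds change the electronic energy at B3LYP-D3(BJ)/def2-SVP in the gas phase is 12.9 kcal/mol above the complex of the two partners, with C2-C7 at 2.26 Å (bond order 0.23), S3-C4 at 2.84 Å (0.22).

Now for the height of the climb. The calculation assigns this step a barrier in electronic energy above the complex of the two partners at B3LYP-D3(BJ)/def2-SVP in the gas phase that comes to 12.9 kcal/mol. Right beside it stands a barrier in electronic energy above the complex of the two partners at ωB97M-V/def2-TZVP//B3LYP-D3(BJ)/def2-SVP in the gas phase that comes to 16.4 kcal/mol.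

As for the place of the saddle point, the transition state comes at 19% of the stretch of the path in which the bonds change. Judged by how far the bond changes have come, the transition state is early. Over its full length, the path runs in one stage.

Next, take the two new bonds and compare them. C2-C7 and S3-C4 are about equally far along at the transition state. Each bond can also be placed on the stretch by itself. C2-C7 reaches half of its change at 38% of the stretch of the path in which the bonds change, and S3-C4 reaches half of its change at 42% of that stretch.

Now go to the product end of the path and look at the same two bonds again: at 97% of the stretch of the path in which the bonds change the electronic energy at B3LYP-D3(BJ)/def2-SVP in the gas phase is 66.0 kcal/mol below the complex of the two partners, with C2-C7 at 1.46 Å (bond order 1.11), S3-C4 at 1.92 Å (1.06).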